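`COC(=O)O[C:1]1=[CH:10][CH:4]=[CH:5][CH2:6][S:8](=O)(=O)[CH2:2]1`

Two methylene carbons, C2 and C6, flank the sulfonyl sulfur S8 in the reactant of `COC(=O)O[C:1]1=[CH:10][CH:4]=[CH:5][CH2:6][S:8](=O)(=O)[CH2:2]1>>COC(=O)O[C:1](/[CH:10]=[CH:4]\[CH:5]=[CH2:6])=[CH2:2].O=[S:8]=O`, and C1, the ring neighbour of C2, carries a methyl carbonate group through oxygen. The step drawn here, read from left to right, is a cheletropic loss of sulfur dioxide from a 2,7-dihydrothiepine 1,1-dioxide to a hexa-1,3,5-triene whose middle double bond is cis along the chain. The ring has seven members, six carbons and one sulfur, and the sulfur carries two oxygens. C1 and C10 share one ring double bond, C4 and C5 share the other, and a single bond joins C10 to C4. C10, C4 and C5 each carry one hydrogen, and C1 carries none. The product side holds two molecules: an open chain of six carbons, running C2, C1, C10, C4, C5, C6, and sulfur dioxide, made up of S8 and its two oxygens. C6-S8 breaks and C2-S8 breaks. The drawing has no new bond between atoms that were apart in the reactant. C1-C2, C4-C10 and C5-C6 each rise to a double bond, and C1-C10 and C4-C5 each drop to a single bond. C2 and C6 are the two chain ends of the triene, each a terminal methylene carbon. The cis double bond is C4-C10, with C1 and C5 as its chain neighbours. The geometries come from B3LYP-D3(BJ)/def2-SVP and stay the same at both levels; all energies are electronic energies in the gas phase; by reaction energy is meant the difference between the separate, relaxed molecules of the two sides. This step's reaction energy is 13.1 kcal/mol at B3LYP-D3(BJ)/def2-SVP and 15.7 kcal/mol at B3LYP-D3(BJ)/def2-TZVP; that is a shift of +2.6 kcal/mol. In this class, with 137 steps counted, the median shift is +3.2 kcal/mol and eight of ten fall between +1.7 kcal/mol and +3.9 kcal/mol; this step, one of those counted, lies inside that span. With a further step of this class in hand, the reaction energy at B3LYP-D3(BJ)/def2-TZVP is estimated as the one at B3LYP-D3(BJ)/def2-SVP plus 3.2 kcal/mol; 1.5 kcal/mol is the margin (how far that span reaches from its median); it is the shift's spread that the margin measures: how near either level comes to the true value is another matter. Applied to this step, the rule turns 13.1 kcal/mol into 16.3 kcal/mol (plus 3.2 kcal/mol), where B3LYP-D3(BJ)/def2-TZVP gives 15.7 kcal/mol, 0.6 kcal/mol away, inside the margin.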